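I start from the drawing: `CC(=O)N(C)[C:3]1=[CH:4][CH2:9]S[CH2:6]1>>CC(=O)N(C)[c:3]1[cH:4][cH:9]s[cH:6]1.[H][H]`. C3 carries the amide nitrogen, and that nitrogen bears a methyl group and an acetyl group. C3 is bonded to C6 on one side, and its double bond goes to C4 on the other. C6 and C9 are the two methylene carbons of the ring, and each is bonded to the ring sulfur. H6 sits on C6 and H9 sits on C9, so the two departing hydrogens stand on either side of the sulfur.

The step drawn here, read from left to right, is a loss of dihydrogen from a five-membered ring (a 1,4-elimination across the ring).

I list the changes. C9-H9 breaks. C6-H6 breaks. H9-H6 forms. Around the ring, C3-C6 and C9-C4 gain double-bond character, and C4-C3 drops to a single bond.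

Now the numbers behind this drawing. The saddle point and the minima on both sides were optimised at B3LYP-D3(BJ)/def2-SVP. Every other level here is a single point on those geometries. Two questions are open. How high is this saddle point at each level? How far apart do the levels place it?

Here the level is B3LYP-D3(BJ)/def2-SVP in the gas phase, energies are told in electronic energy and a barrier is measured from the reactant at its lowest located minimum, save where something else is named. The geometry's own level gives a 59.0 kcal/mol barrier at B3LYP-D3(BJ)/def2-SVP in the gas phase, in electronic energy, above the reactant at its lowest located minimum. The first single point comes to a 61.5 kcal/mol barrier at B3LYP/def2-SVP//B3LYP-D3(BJ)/def2-SVP in the gas phase, in electronic energy, above the reactant at its lowest located minimum. With the second single point I get a 63.3 kcal/mol barrier at B3LYP-D3(BJ)/6-31G(d)//B3LYP-D3(BJ)/def2-SVP in the gas phase, in electronic energy, above the reactant at its lowest located minimum. The third brings a 64.7 kcal/mol barrier at M06-2X/6-311+G(d,p)//B3LYP-D3(BJ)/def2-SVP in the gas phase, in electronic energy, above the reactant at its lowest located minimum.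

Now the two ends of the step. What separates the reactant from the ring product and dihydrogen? The geometry's own level gives a 15.9 kcal/mol reaction energy at B3LYP-D3(BJ)/def2-SVP in the gas phase, in electronic energy, between the separate, relaxed molecules of the two sides. The first single point comes to a 14.3 kcal/mol reaction energy at B3LYP/def2-SVP//B3LYP-D3(BJ)/def2-SVP in the gas phase, in electronic energy, between the separate, relaxed molecules of the two sides. With the second I get an 18.5 kcal/mol reaction energy at B3LYP-D3(BJ)/6-31G(d)//B3LYP-D3(BJ)/def2-SVP in the gas phase, in electronic energy, between the separate, relaxed molecules of the two sides. The third brings a 17.5 kcal/mol reaction energy at M06-2X/6-311+G(d,p)//B3LYP-D3(BJ)/def2-SVP in the gas phase, in electronic energy, between the separate, relaxed molecules of the two sides.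

Back to the saddle point, and to the second question, taking the levels in the same order. Set against B3LYP-D3(BJ)/def2-SVP, B3LYP/def2-SVP//B3LYP-D3(BJ)/def2-SVP raises the barrier, counted from the reactant at its lowest located minimum, by 2.5 kcal/mol; both barriers are in electronic energy in the gas phase. I move on to the next single point. Set against B3LYP-D3(BJ)/def2-SVP, B3LYP-D3(BJ)/6-31G(d)//B3LYP-D3(BJ)/def2-SVP raises the barrier, counted from the reactant at its lowest located minimum, by 4.3 kcal/mol; both barriers are in electronic energy in the gas phase. One single point remains. Set against B3LYP-D3(BJ)/def2-SVP, M06-2X/6-311+G(d,p)//B3LYP-D3(BJ)/def2-SVP raises the barrier, counted from the reactant at its lowest located minimum, by 5.7 kcal/mol; both barriers are in electronic energy in the gas phase.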